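The reaction as drawn is `[C@@H:7]1(c2cccc(c2)Cl)[C:1](C(OC)=O)=C(C)N2[C@](C)([C@H]1C(=O)OC)OCCC2.O=C1c2c(cccc2)C(=O)[N:6]1[O:4]>>[C:7]1(c2cc(Cl)ccc2)[C:1](C(OC)=O)=C(C)N2[C@](OCCC2)(C)[C@H]1C(=O)OC.O=C1c2ccccc2C(=O)[N:6]1[OH:4]`. In the substrate, the ring carbon C7 bears H7 and an aryl ring with a chlorine on it. C7 is also bonded to C1, a ring carbon that carries an ester group. In the phthalimide oxyl, the radical oxygen O4 is bonded to N6, the nitrogen between the two carbonyl groups. In the products, the former H7 is bonded to O4 and C7 is a carbon radical, so C7-H7 breaks and H7-O4 forms. Read left to right, the step is a hydrogen atom transfer to the phthalimide N-oxyl radical.

The forecaster was given the structures, the bonds that change, the method and the questions, and no number. The forecaster reasoned that C7 was tertiary, benzylic and allylic to the C1 double bond. The forecaster argued that the radical left at C7 would spread over the aryl ring and the enamine-ester unit, with the nitrogen and the ester both helping, but was probably mistaken about the ester, which sits on C1, the middle carbon of the allyl unit, where it can do little to spread the radical. The carbon-hydrogen bond should therefore be weak, and the oxygen-hydrogen bond formed on the oxyl should be fairly strong. The electron-rich enamine should suit the electrophilic oxyl. Partial charge transfer from substrate to radical should lower the barrier further. The aryl group and the neighbouring ester-bearing carbon should hinder the approach of the oxyl to C7. The forecaster concluded with one figure for the electronic barrier. The forecaster pictured a slightly early transition state with the hydrogen near the midpoint. The forecaster reasoned that the inherent shortness of oxygen-hydrogen bonds would offset the earliness, and it guessed one value for both the stretched carbon-hydrogen bond and the forming oxygen-hydrogen bond.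

For the energies, the measure is gas-phase electronic energy, from the two partners' complex. The energies and geometries come from the neural network potential OrbMol v2. The potential aims to copy ωB97M-V with def2-TZVPD. A small network trained on like steps at the potential's target DFT level corrected each electronic energy. In the calculation the step faces a 14.9 kcal/mol barrier. The blind forecast of 8.0 kcal/mol for the barrier was 6.9 kcal/mol too low. The step carries a -5.8 kcal/mol reaction energy, from the first minimum to the last, where the products stay together as one complex. The barrier starts from one conformer and arrangement of the partners, and a lower one may exist.

The geometries come next. The ring bond at C7 shows C1-C7 measuring 1.51 Å at the path's reactant end, C1-C7 at 1.46 Å at the saddle point and C1-C7 at 1.42 Å in the path's last minimum. The nitrogen-oxygen bond of the oxyl shows N6-O4 at 1.25 Å at the path's start, N6-O4 at 1.31 Å in the transition structure and N6-O4 at 1.36 Å at the path's end.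

The transferred hydrogen remains. On its carbon side the structures show C7-H7 of length 1.09 Å in the path's first minimum and C7-H7 at 1.25 Å in the transition state. The guess of 1.27 Å for C7-H7 ended up 0.02 Å too long. On its oxygen side they show H7-O4 measuring 0.98 Å at the product end and H7-O4 at 1.37 Å at the transition state. The forecast of 1.27 Å for H7-O4 turned out 0.10 Å too short. Zero-point energy is missing from the electronic energies, while a hydrogen moves in this step. The drawing leaves out a hydrogen bond from the former H7 to an ester oxygen (two bonds from C1), present at the end.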